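`CCC[C:3]1=[CH:2][C:6](=[O:7])[C:9](=[O:1])[O:5]1>>CCC[C:3]([CH:2]=[C:6]=[O:7])=[O:5].[C-:9]#[O+:1]`

`FC(F)[C:3]1=[CH:2][C:6](=[O:7])[C:9](=[O:1])[O:5]1>>FC(F)[C:3]([CH:2]=[C:6]=[O:7])=[O:5].[C-:9]#[O+:1]`

Read from left to right, both reactions drawn here are of one class: each is a loss of carbon monoxide from a furan-2,3-dione to an alpha-oxoketene.

Unchanged in the propyl member and the difluoromethyl member: the ring, its labels and the bonds that break. Each reactant is a five-membered ring with two adjacent carbonyl groups. Going round it: O5, C3, C2, C6, C9, and back to O5. C3 and C2 share the ring double bond, and C2 bears one hydrogen. C6 carries O7 as a carbonyl oxygen, and C9 carries O1 as another.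

Two bonds break, O5-C9 and C9-C6, and no new bond forms between separate atoms. Both broken bonds end at C9. C9 leaves the ring with O1 as carbon monoxide, C9-O1 rises to a triple bond, and the ring is now an open chain. O5-C3 rises to a double bond, which makes C3 a ketone carbon. C2-C3 drops to a single bond. C6-C2 rises to a double bond, and C2, C6 and O7 form the ketene end. The products are carbon monoxide and the open-chain alpha-oxoketene.

The one changed group sits on C3: propyl in the propyl member, difluoromethyl in the difluoromethyl member. C3 belongs to neither breaking bond. It is bonded directly to O5, one end of O5-C9, and the group stays on C3 in the ketene product.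

The two barriers have one kind of zero: the reactant at its lowest located minimum; no lower barrier is named where the two lie within 1.0 kcal/mol; every barrier below is an electronic energy in the gas phase; both levels are asked on one set of geometries, optimised at B3LYP-D3(BJ)/def2-SVP. At B3LYP-D3(BJ)/def2-SVP one finds a barrier of 27.4 kcal/mol for the propyl member and of 23.9 kcal/mol for the difluoromethyl member: the difluoromethyl member has the lower one, by 3.5 kcal/mol. The propyl member's barrier stands at 28.2 kcal/mol and the difluoromethyl member's at 24.6 kcal/mol at ωB97M-V/def2-TZVP, a gap of 3.6 kcal/mol with the difluoromethyl member as the lower. With the change of level the propyl member's barrier moves by +0.8 kcal/mol and the difluoromethyl member's by +0.7 kcal/mol; the gap between the two, counted as the difluoromethyl member's barrier less the propyl member's, changes from -3.5 kcal/mol to -3.6 kcal/mol, by 0.1 kcal/mol. For the 345 pairs counted in this class, which 238 reactions make up, the same change of level moves a barrier by 0.7 kcal/mol in the median and a pair's gap by 0.5 kcal/mol, sizes without sign; eight of ten gaps move by 1.9 kcal/mol or less; of the 196 pairs whose gap is called at B3LYP-D3(BJ)/def2-SVP, the order is kept at ωB97M-V/def2-TZVP by 171, turned round by 2 and too close to call for 23; this pair is among those counted. Turning to a further pair of the class, the gap at ωB97M-V/def2-TZVP is estimated as the gap at B3LYP-D3(BJ)/def2-SVP, plus or minus 1.9 kcal/mol in eight cases of ten; the barriers themselves move somewhat further: 0.7 kcal/mol in the median against 0.5 kcal/mol, less than twice as far; none of these numbers says how accurate either level is. With 0.1 kcal/mol, the move of this pair's gap lies within the 1.9 kcal/mol that eight of ten keep; the pair's order holds: the difluoromethyl member has the lower barrier at B3LYP-D3(BJ)/def2-SVP and at ωB97M-V/def2-TZVP.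

How often such an estimate holds was counted on some computed cases of the class; for further cases it may hold less often.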